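Let me start with what is drawn. `O=[C:3]1[CH2:7][C@@:8](c2ccccn2)(C(F)(F)F)[O:5]1` is a lactone with a four-membered ring. I walk round that ring one atom at a time. C3 is the carbonyl carbon: it carries the exocyclic oxygen and is bonded to the ring oxygen O5 and to C7. C7 is a methylene carbon, with two hydrogens and its two ring neighbours. C8 is the quaternary carbon. It bears a pyridyl ring and a trifluoromethyl group, and it is bonded to O5 and to C7.

Now the fork. Two cuts are open to this ring, each through a pair of opposite ring bonds. I take the loss of a ketene path now: `O=[C:3]1[CH2:7][C@@:8](c2ccccn2)(C(F)(F)F)[O:5]1>>O=[C:3]=[CH2:7].FC(F)(F)[C:8](c1ccccn1)=[O:5]`. Here C7-C8 breaks and O5-C3 breaks. C7-C3 rises to a double bond, and C8-O5 rises to a double bond. The fragments are ketene, `C=C=O`, and the trifluoromethyl ketone `O=C(c1ccccn1)C(F)(F)F`.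

Then the loss of carbon dioxide path: `O=[C:3]1[CH2:7][C@:8](c2ccccn2)(C(F)(F)F)[O:5]1>>O=[C:3]=[O:5].FC(F)(F)[C:8](c1ccccn1)=[CH2:7]`. This drawing starts from the mirror image of the lactone drawn earlier, but either enantiomer can take either path. Here C7-C3 breaks and C8-O5 breaks. C7-C8 rises to a double bond, and O5-C3 rises to a double bond. The fragments are carbon dioxide, `O=C=O`, and the alkene `[CH2:7]=[C:8](c1ccccn1)C(F)(F)F`, with the pyridyl ring and the trifluoromethyl group still on C8. I note the symmetry of the fork: each bond broken on one path is a bond that rises to a double bond on the other.

What should one expect from the structures alone? The forecaster reasoned that the groups on C8 would act on both paths roughly equally. The forecaster expected the difference to come from the fragments being formed. It reasoned that carbon dioxide would be a very stable departing unit. It thought that the new C7-C8 double bond would be conjugated with the pyridyl ring. The forecaster expected that ketene would be a high-energy cumulene, and that the trifluoromethyl group would destabilise the new ketone carbonyl. It judged that an enolate-like fragment would be a poorer acceptor of negative charge than a carboxylate-like one. The forecaster expected that the loss of carbon dioxide path would have the clearly lower barrier. It guessed a definite size for the gap as well.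

The level is ωB97M-V/def2-TZVP//B3LYP-D3(BJ)/def2-SVP in the gas phase and the energies are given in electronic energy, unless something else is named; a barrier is counted from the reactant at its lowest located minimum. On the ordering of the two paths, the blind forecast that the loss of carbon dioxide path would have the lower barrier holds: the barrier in electronic energy above the reactant at its lowest located minimum at ωB97M-V/def2-TZVP//B3LYP-D3(BJ)/def2-SVP in the gas phase on the loss of a ketene path, 59.4 kcal/mol, is higher than that on the loss of carbon dioxide path, 47.1 kcal/mol. The blind forecast of 10.0 kcal/mol for the gap by which the loss of carbon dioxide path would lie below the other, both barriers taken in electronic energy above the reactant at its lowest located minimum at ωB97M-V/def2-TZVP//B3LYP-D3(BJ)/def2-SVP in the gas phase, came out 2.3 kcal/mol too small.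

Setting the two paths side by side, the barrier in electronic energy above the reactant at its lowest located minimum at ωB97M-V/def2-TZVP//B3LYP-D3(BJ)/def2-SVP in the gas phase of the loss of a ketene path lies 12.3 kcal/mol above that of the loss of carbon dioxide path. The loss of carbon dioxide path is favoured over the loss of a ketene path, of the paths computed.

Now I want the structures behind those barriers. I fix my yardstick at the outset: the bond orders are of Wiberg's kind, in the IAO basis, at B3LYP-D3(BJ)/def2-SVP.

I go to the loss of a ketene path again. Its two breaking bonds stand at 2.14 Å for C7-C8 and 1.90 Å for O5-C3 at the transition state of the loss of a ketene path. How far has each come? C7-C8 has covered 62% of the way to its product bond order, while O5-C3 has covered 65% of the way to its product bond order. At the transition state of the loss of a ketene path, O5-C3 and C7-C8 are about equally far along. The transition state of the loss of a ketene path is late.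

Now I turn to the loss of carbon dioxide path. Its two breaking bonds stand at 1.75 Å for C7-C3 and 2.18 Å for C8-O5 at the transition state of the loss of carbon dioxide path. Have these two come equally far? C7-C3 has covered 39% of the way to its product bond order, while C8-O5 has covered 81% of the way to its product bond order. At the transition state of the loss of carbon dioxide path, C8-O5 is further along than C7-C3. The transition state of the loss of carbon dioxide path is central.

What about the far end of each path, with the fragments apart? The reaction energy in electronic energy between the separate, relaxed molecules of the two sides at ωB97M-V/def2-TZVP//B3LYP-D3(BJ)/def2-SVP in the gas phase on the loss of carbon dioxide path, -9.5 kcal/mol, is lower than that on the loss of a ketene path, 34.5 kcal/mol.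

I take one last look at the two transition states. The barrier in electronic energy above the reactant at its lowest located minimum at B3LYP-D3(BJ)/def2-SVP in the gas phase on the loss of carbon dioxide path, 38.6 kcal/mol, is lower than that on the loss of a ketene path, 54.8 kcal/mol.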